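`C/[N+:6]([O-:7])=[CH:1]/C1CC1.CO[CH:8]=[CH2:5]`

At the transition state the reacting atoms form a ring of five: C1, N6, O7, C5 and C8. I walk round it once. The shape is endo, and the reference group is the methoxy group. Now the drawing: `C/[N+:6]([O-:7])=[CH:1]/C1CC1.CO[CH:8]=[CH2:5]>>CO[C@H:8]1[C@H:1](C2CC2)[N:6](C)[O:7][CH2:5]1`. As drawn, from left to right, this step is a 1,3-dipolar cycloaddition of a nitrone to an alkene.

I take the partners one at a time. In `C/[N+:6]([O-:7])=[CH:1]/C1CC1`, C1 carries a hydrogen and the cyclopropyl ring, and it is double-bonded to N6. N6 carries the methyl group and O7. N6 has the formal plus charge, O7 the formal minus charge. In `CO[CH:8]=[CH2:5]`, C8 carries the methoxy group and a hydrogen, and C5 is the methylene end. C8 and C5 share the double bond.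

Now the bonds. Two bonds form: C1-C8 and O7-C5. C1-N6 drops to a single bond. C8-C5 drops to a single bond. I check this against `CO[C@H:8]1[C@H:1](C2CC2)[N:6](C)[O:7][CH2:5]1`. C8 is joined to C1 and to C5. C5 is joined to O7, O7 to N6, N6 to C1. So a ring closes, and the formal charges are gone. The methyl group stays on N6, the cyclopropyl ring on C1, the methoxy group on C8. C1 and C8 are both stereocentres in the drawn product.

That settles what the drawing can tell me. It leaves open where the transition state lies and how high it stands. I fix my terms for that: energies are given in electronic energy at B3LYP-D3(BJ)/def2-SVP in the gas phase and a barrier is counted from the complex of the two partners, unless something else is named. Also, the charges are IAO charges and the bond orders are of Wiberg's kind, in the IAO basis.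

Where does the transition state lie? 49% of the stretch of the path in which the bonds change lies before the transition state. And judged by the bond orders? Early or late is judged here by the bond orders: on average the two forming bonds have come 42% of their way at the transition state (early under 40%, late over 60%), which makes it central; the place on the way, in per cent of the stretch, is a second measure. Along the path the bonds change in one stage.

How high is the climb? The calculation finds a barrier of 19.9 kcal/mol above the complex of the two partners, in electronic energy at B3LYP-D3(BJ)/def2-SVP in the gas phase. Beside it stands a barrier of 22.4 kcal/mol above the complex of the two partners, in electronic energy at ωB97M-V/def2-TZVP//B3LYP-D3(BJ)/def2-SVP in the gas phase.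

I look at C1 and C8 now, and at O7 and C5. The point at 51% of the stretch of the path in which the bonds change has an electronic energy at B3LYP-D3(BJ)/def2-SVP in the gas phase of 19.9 kcal/mol above the complex of the two partners, with 2.13 Å for C1-C8 (bond order 0.43), 2.06 Å for O7-C5 (0.41).

Then back to the same four atoms, C1 and C8, O7 and C5. The point at 97% of that stretch has an energy of -9.5 kcal/mol, with 1.65 Å for C1-C8 (bond order 0.90), 1.58 Å for O7-C5 (0.88).

From the point at 97% of that stretch the energy has 8.0 kcal/mol yet to fall to the minimum at the product end of the path. The whole step has a -17.5 kcal/mol reaction energy between the minima at the two ends of the path, in electronic energy at B3LYP-D3(BJ)/def2-SVP in the gas phase.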